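Both reactants are vinyl carbamates: `C=[CH:4][O:8][C:9](=O)[NH:6]C` in the methyl member and `C=[CH:4][O:8][C:9](=O)[NH:6]N` in the amino member. In each, the vinyl carbon C4 hangs on O8, O8 on the carbonyl carbon C9, and C9 on N6. The products are carbon dioxide and an enamine, `C=[CH:4][NH:6]C` or `C=[CH:4][NH:6]N`. Reading one side against the other, N6-C4 forms, C4-O8 breaks and C9-N6 breaks, and the four reacting atoms make a ring of four at the saddle point. The one change sits directly on N6, an atom that takes on one bond and gives up another: a methyl group in one case, an amino group in the other.

The forecaster reasoned that a second nitrogen next to N6 would push up the lone pair on N6 by repulsion between the two neighbouring lone pairs. It reasoned that N6 should then bond to C4 more willingly, and that its donation into the carbonyl group should weaken, so that the bond to C9 would loosen more easily. The forecaster argued that the same repulsion should raise the amino reactant itself, which would cut the climb. It thought the pull of the amino group through the single bonds could work against this, but judged the lone pair effect to be the stronger one.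

For the energies, what follows is electronic energy at B3LYP-D3/TZVP in the gas phase wherever nothing else is named, with each barrier counted from the reactant as the data set optimised it on its own. The energies are the RGD1 data set's own, at B3LYP-D3/TZVP; the set assigned each saddle point to its reaction with a trained classifier and reports no path followed from any of them at a DFT level; bond orders and charges are ours, at B3LYP-D3(BJ)/def2-SVP on the data set's geometries. On the two barriers, the blind forecast that the amino member would have the lower barrier does not hold: the barrier in electronic energy at B3LYP-D3/TZVP in the gas phase (above the reactant as the data set optimised it on its own) for the methyl member, 60.8 kcal/mol, and that for the amino member, 61.7 kcal/mol, are about the same. The calculation gives the gap plainly: the barrier in electronic energy at B3LYP-D3/TZVP in the gas phase (above the reactant as the data set optimised it on its own) of the amino member and that of the methyl member lie 0.9 kcal/mol apart, which counts as about the same.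

Now the two saddle points, beginning with the bonds at N6. For the new bond the calculation finds that N6-C4 at the transition state of the methyl member, 1.81 Å, and that bond at the transition state of the amino member, 1.84 Å, are about the same. For the bond that N6 gives up, C9-N6 at the transition state of the methyl member, 1.50 Å, and N6-C9 at the transition state of the amino member, 1.50 Å, are about the same. At the vinyl carbon's other bond, C4-O8 at the transition state of the methyl member, 1.75 Å, is shorter than that bond at the transition state of the amino member, 1.79 Å.

A word on terms: by bond order is meant the Wiberg bond order in the IAO basis, by charge the IAO charge, at B3LYP-D3(BJ)/def2-SVP on the data set's geometries. Within each member, at the transition state of the methyl member, N6-C4 and C4-O8 are about equally far along, and at the transition state of the amino member, C4-O8 is further along than N6-C9. Overall, the transition state is central in both members.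

The charges come next, N6 before the others. The calculation finds that the charge on N6 at the transition state of the methyl member, -0.25 e, is more negative than that at the transition state of the amino member, -0.17 e. On its new partner, the charge on C4 at the transition state of the methyl member, 0.10 e, and that at the transition state of the amino member, 0.10 e, are about the same. For the two atoms that leave as carbon dioxide, the charge on O8 at the transition state of the methyl member, -0.41 e, and that at the transition state of the amino member, -0.41 e, are about the same, and the charge on C9 at the transition state of the methyl member, 0.58 e, and that at the transition state of the amino member, 0.57 e, are about the same.

Last, the two sides of the reaction set against each other: the reaction energy in electronic energy at B3LYP-D3/TZVP in the gas phase (between the molecules of the two sides, each as the data set optimised it on its own) for the methyl member, -5.1 kcal/mol, is lower than that for the amino member, -3.7 kcal/mol.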